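Start with what surrounds the reacting atoms in `CC(C)(C)c1ccc[n:7]c1.[CH2:4]1[O:8][O:9]1>>CC(C)(C)c1ccc[n+:7]([O-:8])c1.[CH2:4]=[O:9]`.

The step drawn here, read from left to right, is an oxidation of a pyridine at nitrogen to its N-oxide by a dioxirane.

In the six-membered pyridine ring, N7 is bonded to two ring carbons, each carrying one hydrogen, and N7 has no group of its own. The tert-butyl group stands one carbon away from N7, on a ring carbon that is joined to one of those two neighbours. The other partner is a three-membered ring of C4, O8 and O9. C4 is a methylene carbon with two hydrogens, and it is bonded to both oxygens, which are also bonded to each other. Neither oxygen carries any further group. The new bond is N7-O8, which forms as O8-O9 breaks and O8-C4 breaks. O9-C4 rises to a double bond. In the product, N7 bears O8 and a positive charge, O8 bears a negative charge, and C4 and O9 make up formaldehyde.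

Barriers from the separated molecules, in electronic energy, in the gas phase, on geometries optimised at B3LYP-D3(BJ)/def2-SVP.

This step's barrier reads 8.6 kcal/mol at B3LYP-D3(BJ)/def2-SVP and 8.8 kcal/mol at B3LYP-D3(BJ)/def2-TZVP, a move by +0.2 kcal/mol.

Computed alike, 33 steps of its class show a median move of +0.9 kcal/mol; eight of ten are found in the span from +0.2 kcal/mol to +2.2 kcal/mol: this step lies at the lower edge of that span.

A median move of +0.9 kcal/mol against an allowance of 1.3 kcal/mol: on a next step of this class computed alike the median settles little; the barrier at B3LYP-D3(BJ)/def2-SVP with the median added came within that allowance of the barrier at B3LYP-D3(BJ)/def2-TZVP in eight of ten or more of these steps.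

This step's own barriers, 8.6 kcal/mol at B3LYP-D3(BJ)/def2-SVP and 8.8 kcal/mol at B3LYP-D3(BJ)/def2-TZVP, differ by 0.2 kcal/mol; once the median is added the distance is 0.7 kcal/mol (the sum: 9.5 kcal/mol): within the allowance; here the barrier at B3LYP-D3(BJ)/def2-SVP taken as it is lies nearer than the sum.

This step does not belong to the 33 steps counted.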